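The forecaster could see the drawn structures and the bonds that change, and nothing of the calculation: no energy and no length. The step as drawn is `[CH:2]#[N+:4][NH-:5].CCOC(=O)[CH:3]=[C:8](C)C>>CCOC(=O)[C@@H:3]1[CH:2]=[N:4][NH:5][C:8]1(C)C`. As drawn, from left to right, this step is a 1,3-dipolar cycloaddition of a nitrile imine to an alkene. Partner A is `[CH:2]#[N+:4][NH-:5]`, which bears C2, N4 and N5, and partner B is `CCOC(=O)[CH:3]=[C:8](C)C`, which bears C3 and C8.

Partner A is a chain of three heavy atoms: C2 at one end with its hydrogen, N4 in the middle with a formal plus charge, and N5 at the other end with its hydrogen and a formal minus charge. Partner B has the ester group on C3 and two methyl groups on C8, and the double bond C3-C8 joins those two carbons. Two bonds form, C2-C3 and N5-C8, and they close a five-membered ring of C2, C3, C8, N5 and N4. C3-C8 drops to a single bond, and C2-N4 drops from a triple to a double bond. The ester group stays on C3 and both methyl groups stay on C8. The path in question has the ester in its s-cis form, with the carbonyl oxygen on the same side of its bond to C3 as the double bond C3-C8.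

From this the forecaster reasoned that partner A should be a strong nucleophile at its carbon end. It mistakenly expected the ester group to make C3 the electron-poor position of partner B, when that position is in fact the far carbon, C8. The forecaster thought that N5 would be a weaker nucleophile and that the two methyl groups on C8 would hold N5-C8 back. C2-C3 should therefore be the shorter of the two forming bonds at the saddle point, and N5-C8 should be much longer. The forecaster judged partner A very reactive and partner B activated, so the transition state should come early. The forecaster thought that the two methyl groups would add to the barrier and that the s-cis ester would cost a little through contact with partner A. It concluded with one figure for the barrier, one length for each forming bond and an early transition state.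

How high is the climb? Unless the sentence names something else, read every energy as electronic energy at ωB97M-V/def2-TZVP on geometries from B3LYP-D3(BJ)/def2-SVP in the gas phase and every barrier as measured from the separated molecules. A first look splits the climb into what it costs to bend each partner and what their contact returns. The 12.5 kcal/mol of electronic energy to distort partner A, the 5.6 kcal/mol of electronic energy to distort partner B and the electronic interaction energy of -14.5 kcal/mol between them add up to the barrier of 3.6 kcal/mol in electronic energy above the separated molecules at B3LYP-D3(BJ)/def2-SVP in the gas phase. For the climb itself, the calculation arrives at a barrier of 6.7 kcal/mol in electronic energy above the separated molecules at ωB97M-V/def2-TZVP//B3LYP-D3(BJ)/def2-SVP in the gas phase. The blind forecast of 13.0 kcal/mol for the barrier in electronic energy above the separated molecules at ωB97M-V/def2-TZVP//B3LYP-D3(BJ)/def2-SVP in the gas phase proved 6.3 kcal/mol too high.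

Now to the saddle point. The structure at the top of the climb has a single imaginary frequency of 388i cm-1. C2-C3 makes up 59% of the stretching of the two forming bonds in the imaginary mode, and N5-C8 makes up 41% of the stretching of the two forming bonds in the imaginary mode. Turning to the carbon-carbon bond, the optimised structure has C2-C3 measuring 2.35 Å at the transition state. The forecast of 2.20 Å for C2-C3 proved 0.15 Å too short, which counts as a hit. Across the forming ring, the same geometry shows N5-C8 measuring 2.31 Å. The forecast of 2.55 Å for N5-C8 proved 0.24 Å too long. In the finished ring the calculation has C2-C3 measuring 1.51 Å at the product end of the path and N5-C8 measuring 1.49 Å.

For the look of the transition state, the charges are IAO charges and the bond orders are of Wiberg's kind, in the IAO basis, at B3LYP-D3(BJ)/def2-SVP. The bonds that the partners bring with them stand at C2-N4 with a bond order of 2.15 at the transition state, C3-C8 with a bond order of 1.53 and N4-N5 with a bond order of 1.45. The two new bonds show C2-C3 with a bond order of 0.23 and N5-C8 with a bond order of 0.25. On average the two forming bonds stand at 25% of their change in bond order. The blind forecast that the transition state would be early holds: this is an early transition state.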